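Which bonds have to be made and broken, label by label, in `COC(=O)C[C@H:6](C(C)C)[C:9](=O)[N:1]=[N+:3]=[N-:8]>>COC(=O)C[C@H:6](C(C)C)[N:1]=[C:9]=O.[N:3]#[N:8]`? As drawn, from left to right, this step is a Curtius rearrangement.

Take the list slowly, and keep your eye on the labels. One bond forms, C6-N1. Two bonds break, C6-C9 and N1-N3. What does that do to C6? It keeps three of its four partners and exchanges the fourth: carbon C9 goes, and nitrogen N1 takes its place.

Two other bonds change their order, and you can read both off the drawings. C9-N1 is single on the left and rises to a double bond on the right. N3-N8 is double on the left and triple on the right.

Now, what are the molecules? On the left stands one molecule, an acyl azide. Its chain of three nitrogens runs N1, N3, N8, with a formal positive charge on N3 and a formal negative charge on N8. N1 is bonded to C9, and C9 is a carbonyl carbon, holding its oxygen and joined to C6. On the right stand two molecules, both drawn without formal charges. One is an isocyanate, in which N1 is bonded to C6 and C9, and C9 keeps its oxygen. The other is the nitrogen molecule, made of N3 and N8.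

What does this step carry at its reacting atoms? Look at C6, the one carbon that changes its partner. It bears a hydrogen, an isopropyl group and a methylene group, and that methylene group carries a methyl ester group. You will find none of these bonds on the list of changes, and the ester group is drawn alike on both sides. C6 is also a stereocentre. In the labelled drawings its stereo mark is the same on both sides, with N1 standing where C9 stood. C9 itself carries only its oxygen, besides C6 and N1. N1 carries nothing beyond its bonds to C9, N3 and C6 named above.

Counted from the minimum at the reactant end of the path, the energies are electronic, at B3LYP-D3(BJ)/def2-SVP in the gas phase; how far a bond has come is measured by the share made of its change in Wiberg bond order from end to end of the path. 33.8 kcal/mol up to the saddle point, -47.0 kcal/mol from end to end of the path. At the saddle point C6-N1 measures 2.19 Å (bond order 0.15), C6-C9 measures 1.60 Å (bond order 0.77) and N1-N3 measures 1.79 Å (bond order 0.49). The 205 steps of its class, computed alike, have a median of 34% for how far the three forming and breaking bonds have come at the saddle point, and eight of ten lie between 33% and 36%; here it is 34% on the mean: this step lies at that median. Cut in two at their median reaction energy, -47.6 kcal/mol, these steps stand so: the more downhill half has its saddle points at a median of 35%, the other half at 34%: within a point of each other: in this class the two halves do not part; this step is of the less downhill half. Three classes, computed alike and ordered by their median reaction energies, each with that median and, behind it, the median of how far the bonds have come at its saddle points: this step's own class, 205 steps: -47.6 kcal/mol, 34%; 2,118 steps of the kind a Claisen-type [3,3]-sigmatropic rearrangement of an allyl vinyl or allyl aryl ether, sulfide or amine: -16.3 kcal/mol, 44%; 61 steps of the kind a Chugaev elimination: +3.3 kcal/mol, 45%. A next step of this step's class has 2 points to allow for around the class's median: eight of ten or more of its steps keep within that. With the geometries unchanged, a better level, ωB97M-V/def2-TZVP, gives this step a barrier of 25.8 kcal/mol and a reaction energy of -54.8 kcal/mol. At ωB97M-V/def2-TZVP the median reaction energy for this step's class would be about -56 kcal/mol in place of -47.6 kcal/mol.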